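Look with me at the two partners, `Clc1ccc([N:3]=[N+:4]=[N-:1])cc1` and `c1coc([C:8]#[CH:9])c1`. What sits on the reacting atoms? N3 of the azide carries the chlorophenyl ring, and N1 stands at the open end of the azide. On the alkyne, C8 bears the furyl ring and C9 bears only its hydrogen. Now read the step as drawn: `Clc1ccc([N:3]=[N+:4]=[N-:1])cc1.c1coc([C:8]#[CH:9])c1>>Clc1ccc(-[n:3]2[n:4][n:1][c:8](-c3ccco3)[cH:9]2)cc1`. As drawn, from left to right, this step is a 1,3-dipolar cycloaddition of an azide to an alkyne. Which bonds must form? N3-C9 and N1-C8 are the new bonds. The product carries a five-membered ring.

How high should the barrier be, judged from these structures alone? The forecaster reasoned that the chlorophenyl ring would help slightly. It thought the furyl ring would weaken the acceptor ability of the alkyne somewhat. It also thought that ring would stabilise radical-like character at C8. The forecaster judged that these effects would roughly cancel. It expected the linear azide to have to bend and the alkyne to have to distort toward its product geometry. And the energy of the whole step? The forecaster reasoned that a carbon-carbon pi bond and a nitrogen-nitrogen pi bond would be traded for two new sigma bonds. It expected a conjugated heterocycle to come out of that trade, with energy released.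

Now to the calculation. Unless something else is named, an energy here is an electronic energy at ωB97M-V/def2-TZVP on geometries from B3LYP-D3(BJ)/def2-SVP in the gas phase and a barrier is counted from the separated molecules. The calculation gives an 18.8 kcal/mol barrier at ωB97M-V/def2-TZVP//B3LYP-D3(BJ)/def2-SVP in the gas phase, in electronic energy, above the separated molecules. The blind forecast of 24.5 kcal/mol for the barrier in electronic energy above the separated molecules at ωB97M-V/def2-TZVP//B3LYP-D3(BJ)/def2-SVP in the gas phase turned out 5.7 kcal/mol too high.

What happens if you keep the geometries and change only the method? Keeping the structures of the saddle point and of the minima on both sides as B3LYP-D3(BJ)/def2-SVP gave them, the barrier in electronic energy above the separated molecules in the gas phase is 13.2 kcal/mol at B3LYP-D3(BJ)/def2-SVP, 11.9 kcal/mol at B3LYP-D3(BJ)/6-31G(d), 16.6 kcal/mol at B3LYP-D3(BJ)/def2-TZVP, 18.9 kcal/mol at M06-2X/6-311+G(d,p) and 18.8 kcal/mol at ωB97M-V/def2-TZVP. How far does each move from the method of the geometries themselves? From B3LYP-D3(BJ)/def2-SVP to B3LYP-D3(BJ)/6-31G(d)//B3LYP-D3(BJ)/def2-SVP the barrier, counted from the separated molecules, falls by 1.3 kcal/mol; both barriers are in electronic energy in the gas phase. Next, from B3LYP-D3(BJ)/def2-SVP to B3LYP-D3(BJ)/def2-TZVP//B3LYP-D3(BJ)/def2-SVP the barrier, counted from the separated molecules, rises by 3.4 kcal/mol; both barriers are in electronic energy in the gas phase. Finally, from B3LYP-D3(BJ)/def2-SVP to M06-2X/6-311+G(d,p)//B3LYP-D3(BJ)/def2-SVP the barrier, counted from the separated molecules, rises by 5.7 kcal/mol; both barriers are in electronic energy in the gas phase.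

Where does the step lead? The step shows a reaction energy of -67.2 kcal/mol at ωB97M-V/def2-TZVP//B3LYP-D3(BJ)/def2-SVP in the gas phase, in electronic energy, between the minima at the two ends of the path. The path also shows a reaction energy of -64.0 kcal/mol at B3LYP-D3(BJ)/def2-SVP in the gas phase, in electronic energy, between the minima at the two ends of the path. The two sides show a reaction energy of -73.6 kcal/mol at ωB97M-V/def2-TZVP//B3LYP-D3(BJ)/def2-SVP in the gas phase, in electronic energy, between the separate, relaxed molecules of the two sides. The blind forecast of -63.0 kcal/mol for the reaction energy in electronic energy between the separate, relaxed molecules of the two sides at ωB97M-V/def2-TZVP//B3LYP-D3(BJ)/def2-SVP in the gas phase turned out 10.6 kcal/mol too high.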